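Take the structures as drawn, and start with the diene, `[CH2:2]=[CH:8]/[CH:4]=[CH:9]/OC`: you see a methoxy group on C9 and an unsubstituted methylene end at C2. Now the partner. In one member it is the aldehyde `CC(=O)OC[CH:7]=[O:3]`, in the other the aldehyde `[O:3]=[CH:7]c1ccccc1Cl`. What differs between them? One group and nothing else, and it sits on C7, the aldehyde carbon, an atom that takes on a new bond: acetoxymethyl in one member, 2-chlorophenyl in the other. Here is the acetoxymethyl case in full: `CO/[CH:9]=[CH:4]/[CH:8]=[CH2:2].CC(=O)OC[CH:7]=[O:3]>>CO[C@H:9]1[CH:4]=[CH:8][CH2:2][C@H:7](COC(C)=O)[O:3]1`. C2-C7 and C9-O3 form, so a six-membered ring closes. C7-O3, C2-C8 and C4-C9 drop to single bonds, and C8-C4 rises to a double bond.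

What would a forecaster say from these structures? The forecaster reasoned that a more electrophilic aldehyde carbon would bring a lower barrier. It thought the acetoxymethyl group would help by induction through one saturated carbon, but it thought this group could not conjugate with the carbonyl. The 2-chlorophenyl group should lower the empty orbital of the carbonyl by conjugation, and the ortho chlorine should add inductive withdrawal. The forecaster expected the 2-chlorophenyl member to have the lower barrier. It thought the conjugation lost as C7 pyramidalizes would cancel part of that advantage.

A word on the energies: unless something else is named, an energy here is an electronic energy at ωB97M-V/def2-TZVP on geometries from B3LYP-D3(BJ)/def2-SVP in the gas phase and a barrier is counted from the separated molecules. Each member's transition state is the exo one; the endo paths are not compared here. The blind forecast that the 2-chlorophenyl member would have the lower barrier does not hold: the barrier in electronic energy above the separated molecules at ωB97M-V/def2-TZVP//B3LYP-D3(BJ)/def2-SVP in the gas phase for the acetoxymethyl member, 17.3 kcal/mol, is lower than that for the 2-chlorophenyl member, 18.7 kcal/mol. On the size of the gap, the blind forecast of 1.5 kcal/mol for the gap by which the 2-chlorophenyl member would lie below the other, both barriers taken in electronic energy above the separated molecules at ωB97M-V/def2-TZVP//B3LYP-D3(BJ)/def2-SVP in the gas phase, came out 2.9 kcal/mol too large. So where do the two members stand? The barrier in electronic energy above the separated molecules at ωB97M-V/def2-TZVP//B3LYP-D3(BJ)/def2-SVP in the gas phase of the acetoxymethyl member lies 1.4 kcal/mol below that of the 2-chlorophenyl member.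

Now you open up each transition state. By bond order is meant the Wiberg bond order in the IAO basis, at B3LYP-D3(BJ)/def2-SVP. Start at C7, the atom that carries the change. What does C2-C7 look like? The acetoxymethyl member shows C2-C7 measuring 1.99 Å at the transition state of the acetoxymethyl member, and the 2-chlorophenyl member shows C2-C7 measuring 2.02 Å at the transition state of the 2-chlorophenyl member. As for bond order, the share of its change in bond order that C2-C7 has made at the transition state of the 2-chlorophenyl member, 50%, and that at the transition state of the acetoxymethyl member, 52%, are about the same.

Next comes the other new bond, C9-O3, at the far end of the diene. C9-O3 at the transition state of the 2-chlorophenyl member, 2.06 Å, is shorter than that bond at the transition state of the acetoxymethyl member, 2.20 Å, and the share of its change in bond order that C9-O3 has made at the transition state of the 2-chlorophenyl member, 32%, is larger than that at the transition state of the acetoxymethyl member, 24%. How do the two bonds compare inside each member? C2-C7 is further along than C9-O3 at the transition state of the acetoxymethyl member, and at the transition state of the 2-chlorophenyl member, C9-O3 is less advanced than C2-C7.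

Where on the path does each member stand? The transition state of the acetoxymethyl member is early, and the transition state of the 2-chlorophenyl member is central. And where does the step end? Here the reaction energy in electronic energy between the separate, relaxed molecules of the two sides at ωB97M-V/def2-TZVP//B3LYP-D3(BJ)/def2-SVP in the gas phase for the acetoxymethyl member, -33.0 kcal/mol, is lower than that for the 2-chlorophenyl member, -30.5 kcal/mol.

Take one more look at the barriers, this time at the level of the geometries. The barrier in electronic energy above the separated molecules at B3LYP-D3(BJ)/def2-SVP in the gas phase for the acetoxymethyl member, 10.8 kcal/mol, is lower than that for the 2-chlorophenyl member, 14.5 kcal/mol.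

And the C9-O3 distance at the transition state, does it go with the barrier in this pair?

In this pair the lower barrier in electronic energy above the separated molecules at ωB97M-V/def2-TZVP//B3LYP-D3(BJ)/def2-SVP in the gas phase goes with the longer C9-O3 distance at the transition state.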